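Question: in the step `Clc1cccc([C:2]#[N+:4][O-:7])c1.C[C:9](C)=[CH2:8]>>C[C:9]1(C)[O:7][N:4]=[C:2](c2cccc(Cl)c2)[CH2:8]1`, which bonds change between which labelled atoms, and how high is its barrier?

As drawn, C2 carries a phenyl ring with a chlorine atom at the meta position, and on its other side it is joined to N4 by a triple bond. N4 bears a formal positive charge and is joined by a single bond to O7, which bears a formal negative charge. The chain of C2, N4 and O7 is the reacting unit of the chlorinated molecule, and its one substituent, the aryl ring, stands on the carbon end. In the other molecule, C8 and C9 are joined by a double bond. C8 is a methylene end with two hydrogens and no carbon group; C9 bears two methyl groups and no hydrogen. The step drawn here, read from left to right, is a 1,3-dipolar cycloaddition of a nitrile oxide to an alkene.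

The two ends of the three-atom unit meet the two ends of the double bond. C2 pairs with C8, the methylene end, and O7 pairs with C9, the carbon with the two methyl groups. Two bonds form: C2-C8 and O7-C9. No bond breaks. C2-N4 drops to a double bond, and C8-C9 drops to a single bond. The new ring closes through O7, N4, C2, C8 and C9. In it, C2 bears the chlorinated aryl ring, C8 is a ring methylene, C9 bears O7 and the two methyl groups, and N4 and O7 carry no formal charge.

Both barriers count from the separated molecules, at B3LYP-D3(BJ)/def2-SVP in the gas phase, with geometries and harmonic frequencies of that level; in this class two molecules meet at the saddle point. Zero-point energy is what a molecule's vibrations keep at absolute zero; a barrier takes in its change from starting point to saddle point. A correction of +0.7 kcal/mol leads from 7.7 kcal/mol in electronic energy to 8.4 kcal/mol with zero-point energy. Four in five of 1,460 counted reactions of the class show a correction from +0.2 kcal/mol to +1.2 kcal/mol, median +0.8 kcal/mol. What to try on a further reaction of the class: add 0.8 kcal/mol, allow a margin of 0.6 kcal/mol; at least four cases in five stayed inside that. This reaction's own sum, 8.5 kcal/mol, misses the computed 8.4 kcal/mol by 0.1 kcal/mol: inside the margin.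

How often such an estimate holds was counted on some computed cases of the class; for further cases it may hold less often.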